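`C[N+:2](=[CH2:8])[B-:4](F)(F)[CH2:6]/[CH:9]=[CH:5]/C`

C5-C8 to make, C6-B4 to break: find both in `C[N+:2](=[CH2:8])[B-:4](F)(F)[CH2:6]/[CH:9]=[CH:5]/C>>C[N:2]([CH2:8][C@@H:5](C)[CH:9]=[CH2:6])[B:4](F)F`. As drawn, from left to right, this step is a transfer of the allyl group from boron to the imine carbon within the adduct of an allylborane with an imine, over a ring of six, giving an aminoborane.

What do you see in the reactant? N2 carries a formal positive charge and has three partners: a methyl group, B4, and the methylene carbon C8, joined to it by a double bond. B4 carries a formal negative charge and bears two fluorines and the methylene carbon C6. From C6 the chain runs to C9, and C9 is joined by a trans double bond to C5, which bears a methyl group and a hydrogen.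

Now the product: where are the charges? Both are gone, with N2 and B4 neutral as drawn. C5-C8 forms, and N2-C8 drops to a single bond. C6-B4 breaks, which leaves B4 with its two fluorines and N2. C5-C9 drops to a single bond, and C9-C6 rises to a double bond, giving a terminal vinyl group on C5. And C5 itself? It is a stereocentre in the product, drawn as one configuration, with a hydrogen, a methyl group, C8 and C9 around it.

The barriers told here are electronic energies, all at B3LYP-D3(BJ)/def2-SVP; the structures are the gas-phase ones throughout, and a solvent model is laid on them in single-point calculations; a barrier is counted from the reactant at its lowest located minimum. The transition state computed for this step is a boat. For this step the calculation gives a barrier of 11.5 kcal/mol in the gas phase and of 13.0 kcal/mol in a conductor-like polarizable continuum model of toluene: a change of +1.5 kcal/mol. With 81 steps of this class counted, the shift of the barrier has +1.2 kcal/mol as its median and +0.5 kcal/mol to +1.8 kcal/mol as the span of eight in ten; this step, itself counted, lies within that span. With a further step of the class in view, add 1.2 kcal/mol to the value in the gas phase, and the result estimates that step's barrier in the conductor-like model of toluene; the margin that goes with the estimate is 0.7 kcal/mol, the farthest that the span runs from its median; no error of a continuum model is in that margin, only the spread of the shift; more than half of the median shift is margin here (0.7 kcal/mol of 1.2 kcal/mol): the direction carries to a further step, the size much less so. Taking this step as the case, 11.5 kcal/mol plus 1.2 kcal/mol is 12.7 kcal/mol, and the calculation in the conductor-like model of toluene has 13.0 kcal/mol, and that leaves 0.3 kcal/mol, inside the margin; the barrier in the gas phase, left as it is, lies 1.5 kcal/mol from the value computed in the conductor-like model of toluene.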